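`c1ccc(Oc2ccc(/N=c3\ssn[c:2]3[Br:3])cc2)cc1.[Cu:4]<-1(<-[n]2c(cccc2)-c2cccc[n]21)[N:1]1CCCC1=O>>[Cu:4]<-1(<-[n]2c(cccc2)-c2[n]1cccc2)([c:2]1/c(=N/c2ccc(Oc3ccccc3)cc2)ssn1)([N:1]1CCCC1=O)[Br:3]`

Start at the far end of the drawing, with a phenyl ring joined through an oxygen to a benzene ring. Walk across that benzene ring to the nitrogen on its opposite carbon. This nitrogen is doubly bonded to a five-membered ring that holds a pair of bonded sulfur atoms, a ring nitrogen, and C2, which carries Br3. Now cross to the metal. What sits on Cu4? At the start Cu4 holds bipyridine and a deprotonated pyrrolidinone. Within that ligand, N1 lies in a five-membered ring and is bonded to a carbonyl carbon. Arrows in the drawing mark ligands that give both electrons of the bond.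

The step is the cleavage of an aryl-halogen bond at a neutral copper complex, an oxidative addition. Which atoms move? As drawn, Cu4-C2 and Cu4-Br3 form, and C2-Br3 breaks. Energies and structures were taken from a neural network potential named OrbMol v2.

The drawing leaves you some questions. How do the partners begin? The two molecules form one complex at the start. Where is the aryl halide then? The aryl halide is not yet bound to Cu4 at the start, and its approach is part of the climb. And the spin? All three points were computed with paired spins, as a singlet.

Follow the bond that goes first. C2-Br3 is 1.88 Å in the starting form, 2.23 Å at the top of the barrier and 2.88 Å in the final form. What about the new contacts? At the top of the barrier Cu4-C2 is 1.99 Å, in the final form 1.87 Å. Cu4-Br3 is 2.38 Å at the top of the barrier and 2.31 Å in the final form. The ligand's contact takes part as well. Cu4-N1 is 1.95 Å at the top of the barrier and 1.89 Å in the final form. And the angles at the metal? At the top of the barrier the angle C2-Cu4-Br3 is 61°, in the final form 86°. The angle N1-Cu4-C2 is 89° at the top of the barrier and 82° in the final form.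

What does the step cost you? OrbMol v2 imitates ωB97M-V/def2-TZVPD; a small network taught at that level on like steps corrected its electronic energies. The electronic energies hold no zero-point energy. Barriers count from the starting minimum, as gas-phase electronic energy, unless noted. You pay a climb of 23.5 kcal/mol in electronic energy to the saddle point. A single conformer and arrangement of the partners was followed, and a lower one may exist. The same summit carries a barrier that comes to 22.9 kcal/mol in free energy (298 K, one atmosphere, Grimme's treatment of low modes). The correction enters the electronic energy only, and the thermal terms are the potential's own. And where do you end? Counted from the start, the final form is 16.7 kcal/mol higher in electronic energy. The free energy of the step at 298 K comes to 14.3 kcal/mol. The final form then faces a return barrier of 6.8 kcal/mol in electronic energy.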